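`C/[CH:9]=[N+:2](/C)[O-:3].N#CC[N:4]=[CH2:6]`

C9-N4 and O3-C6 are the two bonds that have to be made in `C/[CH:9]=[N+:2](/C)[O-:3].N#CC[N:4]=[CH2:6]>>C[C@H:9]1[N:2](C)[O:3][CH2:6][N:4]1CC#N`.

As drawn, from left to right, this step is a 1,3-dipolar cycloaddition of a nitrone to an imine.

What are the two molecules on the left? The nitrone is `C/[CH:9]=[N+:2](/C)[O-:3]`: C9 carries a methyl group and one hydrogen and is doubly bonded to N2, while N2 carries a methyl group and O3. N2 bears the positive formal charge and O3 the negative one. The imine is `N#CC[N:4]=[CH2:6]`: C6 is a methylene end doubly bonded to N4, and N4 carries a cyanomethyl group.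

What stands on the right? One molecule, `C[C@H:9]1[N:2](C)[O:3][CH2:6][N:4]1CC#N`, a saturated ring of five atoms, read round as C9, N2, O3, C6, N4, with no formal charges.

What is new, and what is gone? C9-N4 joins the nitrone carbon to the imine nitrogen, and O3-C6 joins the nitrone oxygen to the imine carbon. The two double bonds are gone: C9-N2 drops to a single bond, and N4-C6 drops to a single bond.

What sits at the two ring carbons? C9 holds a methyl group, a hydrogen, N2 and N4, and is a stereocentre as drawn. C6 holds two hydrogens, O3 and N4.

By reaction energy is meant the difference between the separate, relaxed molecules of the two sides; electronic energies in the gas phase are used throughout; one set of geometries, optimised at B3LYP-D3(BJ)/def2-SVP, serves both levels. This step's reaction energy reads -17.2 kcal/mol at B3LYP/def2-SVP and -24.8 kcal/mol at B3LYP-D3(BJ)/def2-SVP, a shift of -7.6 kcal/mol. For this class (73 counted steps), the shift has a median of -7.5 kcal/mol, eight of ten from -8.5 kcal/mol to -6.2 kcal/mol; this step is among those counted and lies inside that span. Given a further step of the class, its reaction energy at B3LYP/def2-SVP less 7.5 kcal/mol stands for the one at B3LYP-D3(BJ)/def2-SVP; 1.3 kcal/mol is the margin, that span's farthest reach from its median; that margin is on the change of level alone. On this step: -17.2 kcal/mol less 7.5 kcal/mol gives -24.7 kcal/mol, where B3LYP-D3(BJ)/def2-SVP gives -24.8 kcal/mol; the two values lie 0.1 kcal/mol apart, inside the margin.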